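Question: for the addition of a three-atom dipole to a doubly substituted alkene, how high is the barrier, how long are the two new bonds at the saddle point, and where along the path does the saddle point lie?

The forecaster could see the drawn structures, the list of bonds that change, the level and the medium; it could see no energy, no length and no bond order. The structures are these: partner A is `[N-:4]=[N+:1]=[O:8]`, which bears N1, N4 and O8, and partner B is `[CH2:3]=[C:2](OC(C)=O)C(=O)OC`, which bears C2 and C3. In partner A the atoms N4, N1 and O8 stand in a chain, with N1 in the middle. In partner B the atom C2 bears both a methyl ester group and an acetoxy group, while C3 is a methylene end. The product `COC(=O)[C@:2]1(OC(C)=O)[CH2:3][O:8][N:1]=[N:4]1` is a ring of five atoms. To reach it, O8-C3 forms and N4-C2 forms, so each end of the chain is joined to one alkene carbon.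

The forecaster judged the dipole to be a poor partner for a cycloaddition. It reasoned that both molecules would have to be distorted before any bonding could begin, and that the barrier should therefore exceed what other dipoles would show with the same alkene. The forecaster thought of N4 as the nucleophilic end and of O8 as the electrophilic end, which is probably mistaken, as in nitrous oxide these roles are usually the reverse. It reasoned that the ester group would make C2 electrophilic (a mistake, since a conjugated ester makes the far carbon, C3, electrophilic), and that the acetoxy group would push electron density toward C3. The forecaster concluded that the pairing of N4 with C2 should be the stronger one, and that the nitrogen-carbon distance at the saddle point should therefore be the shorter of the two. The forecaster assumed an exothermic reaction, so that the saddle point should not come late. Against that it reasoned that the intrinsic barrier should be high, and on balance the saddle point was expected to lie in the middle of the path.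

Now the calculation, beginning with the geometry. The path runs in one stage, and the saddle point has a single imaginary frequency of 487i cm-1. The reacting atoms form a ring of five atoms there. The optimised saddle point has O8-C3 measuring 1.94 Å at the transition state. On this oxygen-carbon distance, the forecast of 2.35 Å for O8-C3 is 0.41 Å longer than the calculated value. The other new bond appears with N4-C2 measuring 2.09 Å. The forecast of 2.15 Å for N4-C2 is 0.06 Å longer than the calculated value and counts as a hit. But the guess that the nitrogen-carbon distance would be the shorter of the two does not hold.

The next question is how far the bonding has come at these distances. A convention is needed here: bond orders are Wiberg bond orders in the IAO basis and charges are IAO charges, at B3LYP-D3(BJ)/def2-SVP. For the bond at the methylene end, O8-C3 stands at 46% of its change in bond order at the transition state; for the bond at the substituted carbon, N4-C2 stands at 41% of its change in bond order. On average the two forming bonds stand at 43% of their change in bond order. As to the place of the saddle point on the path, the blind forecast that the transition state would be central holds: this is a central transition state.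

What remains is the height of the climb and what it is made of. For the energies, what follows is electronic energy with zero-point energy at ωB97M-V/def2-TZVP on geometries from B3LYP-D3(BJ)/def2-SVP in the gas phase wherever nothing else is named, with each barrier counted from the complex of the two partners. Split into the contributions of the two molecules, the 35.3 kcal/mol of electronic energy to distort partner A, the 12.7 kcal/mol of electronic energy to distort partner B and the electronic interaction energy of -21.6 kcal/mol between them add up to the barrier of 26.4 kcal/mol in electronic energy above the separated molecules at B3LYP-D3(BJ)/def2-SVP in the gas phase. The two ends of the path are linked by a reaction energy in electronic energy with zero-point energy between the minima at the two ends of the path at ωB97M-V/def2-TZVP//B3LYP-D3(BJ)/def2-SVP in the gas phase that comes to 0.5 kcal/mol. The saddle point itself stands behind a 35.7 kcal/mol barrier in electronic energy with zero-point energy above the complex of the two partners at ωB97M-V/def2-TZVP//B3LYP-D3(BJ)/def2-SVP in the gas phase. Regarding that height, the blind forecast of 27.0 kcal/mol for the barrier in electronic energy with zero-point energy above the complex of the two partners at ωB97M-V/def2-TZVP//B3LYP-D3(BJ)/def2-SVP in the gas phase lies 8.7 kcal/mol under the calculated value.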